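`N#CC[N:5]=[N+:2]=[N-:8].C1C[CH:7]=[C:9](C2OCCO2)C1`

Two bonds have to be made, N5-C7 and N8-C9, and here is the whole step on the board: `N#CC[N:5]=[N+:2]=[N-:8].C1C[CH:7]=[C:9](C2OCCO2)C1>>N#CC[N:5]1[N:2]=[N:8][C@:9]2(C3OCCO3)CCC[C@H:7]12`. Let us read it atom by atom. On the left, N5 is the azide nitrogen that carries the cyanomethyl group, N2 stands in the middle with the formal positive charge, and N8 is the terminal nitrogen with the formal negative charge. In the other partner, C7 and C9 are the two ends of the ring double bond; C7 carries a hydrogen, and C9 carries the dioxolane ring. The step drawn here, read from left to right, is a 1,3-dipolar cycloaddition of an azide to an alkene. As drawn, N5-N2 drops to a single bond, and C7-C9 drops to a single bond. N5, N2, N8, C9 and C7 end up as a new ring of five atoms, fused to the old carbon ring.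

What do we mean when we ask for the barrier of this step? How high is the saddle point between these two ends, and does that height stay one number when the structures stay put and the method for the energy changes? Let us fix our terms before we quote anything: what follows is electronic energy at ωB97M-V/def2-TZVP on geometries from B3LYP-D3(BJ)/def2-SVP in the gas phase, with each barrier counted from the separated molecules, wherever nothing else is named. The calculation assigns this saddle point a barrier that comes to 15.7 kcal/mol in electronic energy above the separated molecules at ωB97M-V/def2-TZVP//B3LYP-D3(BJ)/def2-SVP in the gas phase.

Now we hold the structures still and change what we evaluate on them. Level after level on the same structures (the saddle point and the minima on both sides, from B3LYP-D3(BJ)/def2-SVP), the barrier in electronic energy above the separated molecules in the gas phase reads 8.7 kcal/mol at B3LYP-D3(BJ)/def2-SVP, 17.3 kcal/mol at B3LYP/6-31G(d), 18.0 kcal/mol at ωB97X-D/def2-TZVP and 15.7 kcal/mol at ωB97M-V/def2-TZVP. Let us take the geometry's own level as our reference and look at two of those readings one at a time. First, going from B3LYP-D3(BJ)/def2-SVP to B3LYP/6-31G(d)//B3LYP-D3(BJ)/def2-SVP, in electronic energy in the gas phase, raises the barrier, counted from the separated molecules, by 8.6 kcal/mol. Then, going from B3LYP-D3(BJ)/def2-SVP to ωB97X-D/def2-TZVP//B3LYP-D3(BJ)/def2-SVP, in electronic energy in the gas phase, raises the barrier, counted from the separated molecules, by 9.3 kcal/mol.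

Where does the step lead? The step has a reaction energy of -30.5 kcal/mol in electronic energy between the minima at the two ends of the path at B3LYP-D3(BJ)/def2-SVP in the gas phase. The calculation finds a reaction energy of -34.2 kcal/mol in electronic energy between the minima at the two ends of the path at ωB97M-V/def2-TZVP//B3LYP-D3(BJ)/def2-SVP in the gas phase.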